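Notes to self on the fluorinated allyl vinyl ether, boat path. What the forecaster could see: the two drawn structures, the bonds that change, the boat shape that was asked about, the method and the medium. What it could not see: any energy, any length, any bond order from the calculation.

Structures to start with. The reactant is `F/[CH:4]=[CH:8]\[CH2:5][O:9][CH:3]=[CH2:6]` and the product is `F[C@@H:4]([CH2:6][CH:3]=[O:9])[CH:8]=[CH2:5]`. Reading the labels round: C6 is the free end of the vinyl group, C3 carries the oxygen O9, O9 is tied to the methylene carbon C5, C5 to C8, and C8 to C4, which bears the fluorine. The bond C6-C4 forms. The bond O9-C5 breaks. C3-O9 rises to a double bond, which makes the aldehyde, and C5-C8 rises to a double bond, which makes the new vinyl group. C6-C3 drops to a single bond, and C8-C4 drops to a single bond. The reacting atoms make a ring of six atoms at the saddle point, and the shape is a boat.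

Now the forecast. The forecaster reasoned that six atoms passing electrons round a ring would give a moderate climb with no intermediate. It thought the boat would cost extra against a chair, and it expected that extra cost to show up in the barrier. The forecaster judged the reaction to be clearly exothermic, and it thought that this would push the saddle point toward the reactant side. Against that, the forecaster argued that making and breaking would be fairly balanced, so it guessed a central transition state. For the geometry it expected the forming carbon-carbon contact to be the longer of the two, and it expected the boat to open the structure up somewhat.

On to the optimised saddle point, geometry before energy. It has a single imaginary frequency of 443i cm-1, and the path runs in one stage. The new carbon-carbon contact comes out as a C6-C4 distance of 2.39 Å at the transition state, to be set against a C6-C4 distance of 1.53 Å at the product end of the path. The blind forecast of 2.25 Å for C6-C4 at the transition state is 0.14 Å shorter than the calculated value and counts as a hit. The ether bond starts from an O9-C5 distance of 1.42 Å at the reactant end of the path, and the saddle point has an O9-C5 distance of 2.01 Å at the transition state. For this second length, the forecast of 2.00 Å for O9-C5 is 0.01 Å shorter than the calculated value and counts as a hit.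

How far along are the bonds? A convention to write down once: the bond orders are of Wiberg's kind, in the IAO basis and the charges are IAO charges, at B3LYP-D3(BJ)/def2-SVP. The two bonds that form and break show a bond order of 0.29 for C6-C4 at the transition state and a bond order of 0.37 for O9-C5. Turned into progress, C6-C4 stands at 30% of its change in bond order, while O9-C5 stands at 61% of its change in bond order. By this measure breaking runs ahead of making, so the two are less balanced than the forecaster expected. The four bonds round the rest of the ring: a bond order of 1.44 for C3-O9 and a bond order of 1.43 for C5-C8 on one hand, a bond order of 1.50 for C6-C3 and a bond order of 1.47 for C8-C4 on the other. In the mean, on average the two forming and breaking bonds stand at 45% of their change in bond order. Where the saddle point sits on the path: the blind forecast that the transition state would be central holds: the saddle point is central.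

Charges, for the file: oxygen carries -0.33 e on O9 at the reactant end of the path and -0.42 e on O9 at the transition state. The fluorine-bearing carbon carries 0.15 e on C4 at the reactant end of the path and 0.21 e on C4 at the transition state.

Energies come at the end. Convention: energies are given in electronic energy at ωB97M-V/def2-TZVP//B3LYP-D3(BJ)/def2-SVP in the gas phase, unless something else is named, and a barrier is counted from the reactant at its lowest located minimum. From reactant to product the calculation finds a -18.4 kcal/mol reaction energy in electronic energy between the separate, relaxed molecules of the two sides at ωB97M-V/def2-TZVP//B3LYP-D3(BJ)/def2-SVP in the gas phase. The boat saddle point means a barrier of 38.7 kcal/mol in electronic energy above the reactant at its lowest located minimum at ωB97M-V/def2-TZVP//B3LYP-D3(BJ)/def2-SVP in the gas phase. The blind forecast of 32.0 kcal/mol for the barrier in electronic energy above the reactant at its lowest located minimum at ωB97M-V/def2-TZVP//B3LYP-D3(BJ)/def2-SVP in the gas phase lies 6.7 kcal/mol under the calculated value.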